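The forecaster thought of the weak sulfur-sulfur bond on seeing this drawing: `CC(C)(C)[S@:8]([S:7][CH3:4])=[O:6]>>[CH2:4]=[S:7].CC(C)(C)[S:8][OH:6]`. The step drawn here, read from left to right, is a syn elimination of a thiosulfinate over five centres, giving a thiocarbonyl compound and a sulfenic acid. In the drawing, C4 is a methyl carbon bonded to S7, and S7 is bonded to S8, which bears O6 and a tert-butyl group. H4 is one of the three hydrogens on C4. The bond H4-O6 forms, while H4-C4 and S7-S8 break. C4-S7 rises to a double bond, and S8-O6 drops to a single bond. The products are `[CH2:4]=[S:7]`, built from C4 and S7, and `CC(C)(C)[S:8][OH:6]`, which keeps the tert-butyl group on S8 and carries the former H4 on O6. The reacting atoms H4, C4, S7, S8 and O6 form a ring of five atoms at the transition state.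

The forecaster reasoned that the sulfinyl oxygen O6 should act as a good internal base. It thought that the hydrogen on C4 should be only weakly acidic. The forecaster judged that the hydrogen transfer would be somewhat awkward in a five-membered cycle. The forecaster assumed that the tert-butyl group should do little electronically. The forecaster argued in return that the sulfur-sulfur bond should be long and soft, and that the thiocarbonyl product should be a reasonable closed-shell molecule. It also thought that a carbon already bonded to divalent sulfur should help the new carbon-sulfur double bond along. The forecaster concluded that the barrier should lie clearly below that of a sulfoxide elimination. The forecaster expected H4 to have moved clearly toward O6 at the transition state. It reasoned that S7-S8 should be clearly stretched beyond its normal value. The forecaster concluded that the hydrogen transfer and the bond cleavage should be equally advanced, and that the transition state would be central.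

The energy of the step is the next question. Unless something else is named, an energy here is an electronic energy at ωB97M-V/def2-TZVP on geometries from B3LYP-D3(BJ)/def2-SVP in the gas phase, and a barrier is counted from the minimum at the reactant end of the path. Between the two ends of the path, the calculation places a reaction energy in electronic energy between the minima at the two ends of the path at ωB97M-V/def2-TZVP//B3LYP-D3(BJ)/def2-SVP in the gas phase that comes to 23.1 kcal/mol. How high is the climb to the saddle point? The barrier in electronic energy above the minimum at the reactant end of the path in the gas phase, always with the saddle point and the minima on both sides as optimised at B3LYP-D3(BJ)/def2-SVP, comes to 18.1 kcal/mol at B3LYP-D3(BJ)/def2-SVP, 22.7 kcal/mol at B3LYP-D3(BJ)/6-31G(d), 18.7 kcal/mol at PBE0-D3(BJ)/def2-SVP, 21.1 kcal/mol at ωB97X-D/def2-SVP and 28.0 kcal/mol at ωB97M-V/def2-TZVP. The blind forecast of 27.0 kcal/mol for the barrier in electronic energy above the minimum at the reactant end of the path at ωB97M-V/def2-TZVP//B3LYP-D3(BJ)/def2-SVP in the gas phase was 1.0 kcal/mol too low, which counts as a hit. As for a surrounding continuum, going from the gas phase to a conductor-like polarizable continuum model of acetonitrile at B3LYP-D3(BJ)/def2-SVP, in electronic energy, raises the barrier, counted from the reactant at its lowest located minimum, by 1.2 kcal/mol. Going from the gas phase to a conductor-like polarizable continuum model of toluene at B3LYP-D3(BJ)/def2-SVP, in electronic energy, moves the barrier, counted from the reactant at its lowest located minimum, by 0.6 kcal/mol, which counts as about the same.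

Where does H4 stand on its way between the two heavy atoms? The path opens with H4-C4 at 1.11 Å at the reactant end of the path, and the optimised saddle point has H4-C4 at 1.45 Å at the transition state and H4-O6 at 1.17 Å. The forecast of 1.35 Å for H4-O6 was 0.18 Å too long. The path closes on H4-O6 at 0.99 Å at the product end of the path. And the sulfur-sulfur bond? Its starting point is S7-S8 at 2.24 Å at the reactant end of the path, and the saddle point has S7-S8 at 2.58 Å at the transition state. The forecast of 2.60 Å for S7-S8 was 0.02 Å too long, which counts as a hit.

How much bonding do these links carry at the saddle point? Here by bond order is meant the Wiberg bond order in the IAO basis, by charge the IAO charge, at B3LYP-D3(BJ)/def2-SVP. The structure has H4-O6 with a bond order of 0.51 at the transition state, H4-C4 with a bond order of 0.38 and S7-S8 with a bond order of 0.42. The bond order of H4-C4 at the transition state, 0.38, and that of S7-S8, 0.42, are about the same. The two links between the heavy atoms of the ring show C4-S7 with a bond order of 1.42 at the transition state and S8-O6 with a bond order of 1.08. On the sulfinyl pair, the charges start from S8 with a charge of 0.90 e at the reactant end of the path and O6 with a charge of -0.79 e. The saddle point then has S8 with a charge of 0.62 e at the transition state and O6 with a charge of -0.64 e.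

What remains is the position of the saddle point on the path. H4-O6 has covered 62% of the way to its product bond order, and H4-C4 has covered 63% of the way to its product bond order. S7-S8 has covered 56% of the way to its product bond order. H4-C4 and H4-O6 are about equally far along at the transition state, and along the path H4-C4 and H4-O6 change together. The three forming and breaking bonds have made 60% of their change in bond order on average at the transition state. The same structure has a synchronicity of 0.96 at the transition state. Along the path the bonds change in one stage. The blind forecast that the transition state would be central does not hold: the saddle point is late.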